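I start with the drawing: `[N-:1]=[N+:4]=[O:6].FC(F)(F)c1ccc([C:5]#[CH:3])cc1>>FC(F)(F)c1ccc(-[c:5]2[n:1][n:4][o:6][cH:3]2)cc1`. C5 carries the aryl ring, and the trifluoromethyl group stands para to the alkyne on that ring. C3 carries a hydrogen. N1 is the end nitrogen of `[N-:1]=[N+:4]=[O:6]`, N4 is its central nitrogen, and O6 is its other end. N1-C5 forms. O6-C3 forms. That makes two new bonds, and the product ring has five atoms.

The step drawn here, read from left to right, is a 1,3-dipolar cycloaddition of nitrous oxide to an alkyne.

Now I ask how hard this should be from the structures alone. The forecaster reasoned that nitrous oxide would be a sluggish dipole. Bending it into shape should cost a lot, and its frontier orbitals should match this alkyne poorly. The alkyne would also have to bend its two substituents out of line. The forecaster expected these demands together to push the barrier up. The trifluoromethyl group should shave a small amount off it.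

Then the energy of the whole step. Trading two pi bonds for two sigma bonds should release a lot of energy. The weak nitrogen-oxygen bond in the ring should temper that gain. The forecaster expected a moderately exothermic step.

Now I need real energies. What follows is electronic energy at ωB97M-V/def2-TZVP on geometries from B3LYP-D3(BJ)/def2-SVP in the gas phase, with each barrier counted from the separated molecules, wherever nothing else is named. The calculation gives a barrier of 29.9 kcal/mol above the separated molecules, in electronic energy at ωB97M-V/def2-TZVP//B3LYP-D3(BJ)/def2-SVP in the gas phase. The blind forecast of 28.0 kcal/mol for the barrier in electronic energy above the separated molecules at ωB97M-V/def2-TZVP//B3LYP-D3(BJ)/def2-SVP in the gas phase lies 1.9 kcal/mol under the calculated value and counts as a hit.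

I keep the same zero and change the kind of energy. I turn to zero-point energy. That leaves a barrier of 30.6 kcal/mol above the separated molecules, in electronic energy with zero-point energy at ωB97M-V/def2-TZVP//B3LYP-D3(BJ)/def2-SVP in the gas phase.

The enthalpy of activation is the heat content of the transition state minus that of the starting molecules, with zero-point and thermal energy included. I write down a barrier of 30.0 kcal/mol above the separated molecules, in enthalpy at ωB97M-V/def2-TZVP//B3LYP-D3(BJ)/def2-SVP in the gas phase.

Now free energy, harmonic treatment. I note a barrier of 40.7 kcal/mol above the separated molecules, in free energy (harmonic, 1 atm) at ωB97M-V/def2-TZVP//B3LYP-D3(BJ)/def2-SVP in the gas phase. I switch the treatment of the low modes. Here I have a barrier of 41.6 kcal/mol above the separated molecules, in free energy (low modes after Grimme, 1 atm) at ωB97M-V/def2-TZVP//B3LYP-D3(BJ)/def2-SVP in the gas phase.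

The standard state is the last thing to change. I take the harmonic case again and find a barrier of 38.8 kcal/mol above the separated molecules, in free energy (harmonic, 1 M) at ωB97M-V/def2-TZVP//B3LYP-D3(BJ)/def2-SVP in the gas phase. With the low modes treated after Grimme, I find a barrier of 39.7 kcal/mol above the separated molecules, in free energy (low modes after Grimme, 1 M) at ωB97M-V/def2-TZVP//B3LYP-D3(BJ)/def2-SVP in the gas phase.

Next I move the zero. The two partners can sit together as a complex, and I can count from there. I get a barrier of 32.4 kcal/mol above the complex of the two partners, in electronic energy at ωB97M-V/def2-TZVP//B3LYP-D3(BJ)/def2-SVP in the gas phase. The same start in free energy carries a barrier of 35.2 kcal/mol above the complex of the two partners, in free energy (harmonic, 1 M) at ωB97M-V/def2-TZVP//B3LYP-D3(BJ)/def2-SVP in the gas phase. Counted from the complex of the two partners the barrier in electronic energy at B3LYP-D3(BJ)/def2-SVP in the gas phase is 3.9 kcal/mol higher than counted from the separated molecules. Keep basis-set superposition in mind: with a double-zeta basis, partners that sit close use each other's basis functions, so the complex and the saddle point both come out a few kcal/mol too low relative to the separated molecules.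

I follow the step to its end now. I write down a reaction energy of -44.9 kcal/mol between the separate, relaxed molecules of the two sides, in electronic energy at ωB97M-V/def2-TZVP//B3LYP-D3(BJ)/def2-SVP in the gas phase. As for where the step leads, the blind forecast of -35.0 kcal/mol for the reaction energy in electronic energy between the separate, relaxed molecules of the two sides at ωB97M-V/def2-TZVP//B3LYP-D3(BJ)/def2-SVP in the gas phase lies 9.9 kcal/mol over the calculated value. The path has a reaction energy of -42.4 kcal/mol between the minima at the two ends of the path, in electronic energy at ωB97M-V/def2-TZVP//B3LYP-D3(BJ)/def2-SVP in the gas phase. I close on a reaction energy of -40.5 kcal/mol between the minima at the two ends of the path, in electronic energy at B3LYP-D3(BJ)/def2-SVP in the gas phase.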